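Two new bonds have to be made in `C1C[N+:2]([O-:4])=[CH:6]C1.C[CH:9]=[O:8]>>C[C@@H:9]1[O:4][N:2]2CCC[C@H:6]2[O:8]1`: C6-O8 and O4-C9. Nothing has to be broken outright, as drawn, but two double bonds have to give way: C6-N2 drops to a single bond, and O8-C9 drops to a single bond.

The step drawn here, read from left to right, is a 1,3-dipolar cycloaddition of a nitrone to a carbonyl group.

The nitrone is `C1C[N+:2]([O-:4])=[CH:6]C1`, a ring of five atoms, three of them methylene carbons. The remaining two ring positions are N2 and C6, joined by the double bond. N2 carries the positive formal charge and holds O4, which carries the negative one. The third neighbour of N2 is a ring methylene. C6 bears one hydrogen and one ring methylene. Neither end of this unit carries a substituent apart from the ring itself.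

The carbonyl partner is acetaldehyde, `C[CH:9]=[O:8]`. C9 bears a methyl group and one hydrogen, and O8 is attached to C9 alone.

Now pair up the ends. O4 goes to C9 and O8 goes to C6, both in the same step. The result is `C[C@@H:9]1[O:4][N:2]2CCC[C@H:6]2[O:8]1`. It has two rings that share C6-N2: the old one with its three methylene carbons, and a new one that runs from C9 through O4, N2, C6 and O8 and back to C9. C9 now carries two oxygens, O4 and O8, in addition to its methyl group and hydrogen. C6 carries O8 and N2 in addition to its hydrogen and ring methylene. O4 stays on N2 and now stands between N2 and C9, while O8 stands between C6 and C9. The product is drawn neutral, with no formal charge at N2 or O4, and with a defined configuration at C6 and at C9. The methyl group, the hydrogens on C6 and C9 and the three methylene carbons stay in place through all of this.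

At the transition state of this step the reacting atoms form a ring of five atoms, and its shape is exo. How high is the climb to that point, and how far have C6-O8 and O4-C9 come there?

Counted from the complex of the two partners, the energies are electronic, at B3LYP-D3(BJ)/def2-SVP in the gas phase; how far a bond has come is measured by the share made of its change in Wiberg bond order from end to end of the path. The step has a barrier of 12.3 kcal/mol and a reaction energy of -7.8 kcal/mol. At the saddle point C6-O8 measures 1.98 Å (bond order 0.36) and O4-C9 measures 1.80 Å (bond order 0.53). On the mean the two forming bonds have come 47% of their way at the saddle point; the 31 steps of its class computed alike show a median of 47%, eight of ten between 44% and 49%: this step lies inside that span. Halved at the median of their reaction energies, -6.6 kcal/mol, these steps show a median of 46% at the saddle points of the more downhill half and of 47% in the other half: within a point of each other: in this class the two halves do not part; this step is of the more downhill half. Three classes, computed alike and ordered by their median reaction energies, each with that median and, behind it, the median of how far the bonds have come at its saddle points: a hydroboration of an alkyne by a free monomeric borane, boron and hydrogen adding to one side over four centres, 75 steps: -48.8 kcal/mol, 28%; a 1,3-dipolar cycloaddition of a nitrile oxide to an imine, 43 steps: -33.2 kcal/mol, 24%; this step's class, 31 steps: -6.6 kcal/mol, 47%. A next step of this step's class has 3 points to allow for around the class's median: eight of ten or more of its steps keep within that.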